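A: In `C[N@+:3](c1ccco1)([CH2:9][C:1]#[CH:4])[O-:8]>>C[N:3](c1ccco1)[O:8][CH:4]=[C:1]=[CH2:9]`, C4-O8 forms and C9-N3 breaks.

B: What else differs between the two drawings?

A: C1-C9 rises to a double bond, and C4-C1, drawn triple in the reactant, is drawn double in the product. The chain of C9, C1 and C4 is held to N3 through C9 in the reactant and to O8 through C4 in the product.

B: And the formal charges?

A: The reactant has a positive charge on N3 and a negative charge on O8. The product is drawn with neither.

B: What varies across the series?

A: One group on N3. The methyl group, O8 and the chain through C9 stay the same in every member. Here the group is 2-furyl, whose ring holds an oxygen of its own, distinct from O8. The others are benzyl in `C#CC[N@@+](C)([O-])Cc1ccccc1`, cyanomethyl in `C#CC[N@+](C)([O-])CC#N`, 4-methoxyphenyl in `C#CC[N@@+](C)([O-])c1ccc(OC)cc1` and pentafluorophenyl in `C#CC[N@@+](C)([O-])c1c(F)c(F)c(F)c(F)c1F`.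

B: How do they sort as drawn?

A: In the 2-furyl, 4-methoxyphenyl and pentafluorophenyl members, a ring carbon is bonded straight to N3. The 4-methoxyphenyl ring bears its methoxy group at the ring position across from N3, and the pentafluorophenyl ring has a fluorine on each of its other five ring carbons. In the benzyl and cyanomethyl members, a methylene carbon stands between N3 and the phenyl ring or the cyano group. In every member the group sits on N3, the atom that gives up C9.

B: Three questions, then. How high is the climb in each member, what changes along with it, and what are the two bonds doing at the transition state?

A: For the energies, read every energy as electronic energy at ωB97M-V/def2-TZVP on geometries from B3LYP-D3(BJ)/def2-SVP in the gas phase unless the sentence names something else, and every barrier as measured from the reactant at its lowest located minimum. The lowest barriers in electronic energy above the reactant at its lowest located minimum at ωB97M-V/def2-TZVP//B3LYP-D3(BJ)/def2-SVP in the gas phase in the series are about the same: 20.9 kcal/mol for the pentafluorophenyl member and 21.1 kcal/mol for the 2-furyl member.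

B: And the highest?

A: The highest barrier in electronic energy above the reactant at its lowest located minimum at ωB97M-V/def2-TZVP//B3LYP-D3(BJ)/def2-SVP in the gas phase in the series is 26.0 kcal/mol, for the benzyl member.

B: What of the two members left?

A: For the remaining pair, the calculation has a barrier of 22.5 kcal/mol in electronic energy above the reactant at its lowest located minimum at ωB97M-V/def2-TZVP//B3LYP-D3(BJ)/def2-SVP in the gas phase for the cyanomethyl member. Beside it stands a barrier of 23.5 kcal/mol in electronic energy above the reactant at its lowest located minimum at ωB97M-V/def2-TZVP//B3LYP-D3(BJ)/def2-SVP in the gas phase for the 4-methoxyphenyl member. The series spans a range of 5.1 kcal/mol between the lowest and the highest value of the barrier in electronic energy above the reactant at its lowest located minimum at ωB97M-V/def2-TZVP//B3LYP-D3(BJ)/def2-SVP in the gas phase in the series.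

B: Which quantity should we put beside those climbs?

A: Start with the energy of the whole step. In rising order of the reaction energy in electronic energy between the reactant and the product, each at its lowest located minimum at ωB97M-V/def2-TZVP//B3LYP-D3(BJ)/def2-SVP in the gas phase: the pentafluorophenyl member, -24.0 kcal/mol; the 2-furyl member, -20.2 kcal/mol; the cyanomethyl member, -18.2 kcal/mol; the 4-methoxyphenyl member, -16.5 kcal/mol; the benzyl member, -11.7 kcal/mol.

B: Does the reaction energy go along with the barrier here?

A: Among the five members, in every pair that differs in both, the lower barrier in electronic energy above the reactant at its lowest located minimum at ωB97M-V/def2-TZVP//B3LYP-D3(BJ)/def2-SVP in the gas phase goes with the lower reaction energy between the reactant and the product, each at its lowest located minimum.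

B: How long is C4-O8 at the transition state in each member?

A: In rising order of the length of C4-O8 at the transition state: the benzyl member, 2.21 Å; the cyanomethyl member, 2.26 Å; the 4-methoxyphenyl member, 2.51 Å; the 2-furyl member, 2.60 Å, and the pentafluorophenyl member, 2.61 Å, about the same.

B: Does that distance go along with the barrier?

A: Among the five members, in every pair that differs in both, except the cyanomethyl and 4-methoxyphenyl pair, the lower barrier in electronic energy above the reactant at its lowest located minimum at ωB97M-V/def2-TZVP//B3LYP-D3(BJ)/def2-SVP in the gas phase goes with the longer C4-O8 distance at the transition state.

B: Which measure comes next?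

A: Bond orders are Wiberg bond orders in the IAO basis, at B3LYP-D3(BJ)/def2-SVP. In rising order of the share of its change in bond order that C4-O8 has made at the transition state: the pentafluorophenyl member, 12%, and the 2-furyl member, 13%, and the 4-methoxyphenyl member, 15%, about the same; the cyanomethyl member, 22%, and the benzyl member, 23%, about the same.

B: Which of the two bonds has come further in the 4-methoxyphenyl member?

A: C9-N3 is further along than C4-O8 at the transition state of the 4-methoxyphenyl member, and C9-N3 stands at 54% of its change in bond order at the transition state of the 4-methoxyphenyl member. Averaged over the pair, the two forming and breaking bonds have made 34% of their change in bond order on average.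

B: And the benzyl member, with its methylene carbon on N3?

A: At the transition state of the benzyl member, C4-O8 is less advanced than C9-N3, and C9-N3 stands at 49% of its change in bond order at the transition state of the benzyl member.

B: How evenly do the two bonds change across the five members?

A: In rising order of the synchronicity at the transition state: the 2-furyl member, 0.39, and the pentafluorophenyl member, 0.40, and the 4-methoxyphenyl member, 0.43, about the same; the cyanomethyl member, 0.60, and the benzyl member, 0.64, about the same.

B: Where on the path does the transition state stand?

A: The transition state is early in all five members.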